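`[C-:6]#[O+:8].O=[C:5](CO)[NH:4]O`

Notes to self, straight from the drawing. C5 is a carbonyl carbon, and its other two neighbours are a hydroxymethyl group and N4. N4 carries one hydrogen and a hydroxyl group, and with C5 it makes up the amide link of a small hydroxamic acid. The other molecule is carbon monoxide: C6 triple-bonded to O8, with a formal minus on C6 and a formal plus on O8. The reaction as drawn is `[C-:6]#[O+:8].O=[C:5](CO)[NH:4]O>>O=[C:5](CO)[C:6](=[O:8])[NH:4]O`. The steps of one class all share one pattern of changing bonds between the same elements; in this step a carbon-carbon bond forms, a carbon-nitrogen bond forms, a carbon-nitrogen bond breaks and a carbon-oxygen triple bond becomes a double bond; the members are steps that start from two molecules, taken from a public data set and computed anew. For the class it counts which bonds change and which of them share an atom, nothing else in the molecules; no member has more than 10 non-hydrogen atoms. On to this step. The amide link C5-N4 is the bond under attack, and C6 is the atom that enters it. Among C5, C6 and N4 three bonds change: C5-C6 forms, N4-C6 forms and N4-C5 breaks. C6-O8 drops to a double bond, and the formal charges on C6 and O8 are gone. At the saddle point C5, C6 and N4 form a ring of three atoms, with O8 outside it. What is new in the product `O=[C:5](CO)[C:6](=[O:8])[NH:4]O` is a carbonyl carbon, C6, set between C5 and N4, bearing O8, C5 and N4. C5 now bears C6 where it bore N4, and N4 now bears C6 where it bore C5. Two carbonyl groups stand side by side in the product, joined by C5-C6, the new bond.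
Both barriers count from the separated molecules, at B3LYP-D3(BJ)/def2-SVP, with geometries and harmonic frequencies of that level, as ideal gases at 298.15 K and 1 atm each; in this class two molecules meet at the saddle point. The Gibbs free energy of activation is the electronic barrier plus the changes in zero-point energy and thermal enthalpy, plus the entropy term, which is minus the temperature times the change in entropy. In electronic energy the barrier is 49.4 kcal/mol, in free energy 60.1 kcal/mol: this step's correction comes to +10.7 kcal/mol. The entropy term alone comes to +11.3 kcal/mol: at the saddle point two molecules move as one unit, and free motion has turned into vibration. The class is counted over 66 steps: their median correction is +10.5 kcal/mol, and four in five of them fall between +9.5 kcal/mol and +11.4 kcal/mol; the step told here lies inside that range. An estimate for a further step of the class: its electronic barrier and 10.5 kcal/mol on top, give or take 1.0 kcal/mol; at least four counted steps in five bear that out. Here: 49.4 kcal/mol plus 10.5 kcal/mol makes 59.9 kcal/mol, against 60.1 kcal/mol computed: 0.2 kcal/mol apart, inside the margin. With the geometries unchanged, a better level, ωB97M-V/def2-TZVP, gives this step an electronic barrier of 57.1 kcal/mol.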